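`c1csc([C:2]#[N+:4][O-:8])c1.C/[CH:6]=[CH:3]\C=O`

Let us write down what has to be made: C2-C3 forms and O8-C6 forms, two new bonds, and neither partner holds either of them as drawn. No drawn bond breaks outright; the other drawn changes are changes of bond order. Here is the whole thing on the board: `c1csc([C:2]#[N+:4][O-:8])c1.C/[CH:6]=[CH:3]\C=O>>C[C@H:6]1[O:8][N:4]=[C:2](c2cccs2)[C@H:3]1C=O`.

As drawn, from left to right, this step is a 1,3-dipolar cycloaddition of a nitrile oxide to an alkene.

Take the left-hand partner, `[O-:8][N+:4]#[C:2]c1cccs1`. Its chain runs C2, N4, O8: C2 carries the five-membered sulfur ring, N4 bears the formal plus charge and O8 the formal minus charge. C2-N4 is drawn as a triple bond on this side and as a double bond on the right. The other partner, `C/[CH:6]=[CH:3]\C=O`, has its double bond between C3 and C6. C3 carries the aldehyde group and C6 the methyl group. C2 has to meet the carbon with the aldehyde group and O8 the carbon with the methyl group, so C3-C6 drops to a single bond. The drawn product, `C[C@H:6]1[O:8][N:4]=[C:2](c2cccs2)[C@H:3]1C=O`, holds a new five-membered ring. In it O8 is still bonded to N4, and N4 to C2.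

We fix our conventions on the board now: unless something else is named, an energy here is an electronic energy at B3LYP-D3(BJ)/def2-SVP in the gas phase and a barrier is counted from the complex of the two partners. For the bonds, we agree that bond orders are Wiberg bond orders in the IAO basis and charges are IAO charges.

Where does the transition state lie on the path? The transition state is reached at 38% of the stretch of the path in which the bonds change. And how far have the bond changes come at that point? Judged by how far the bond changes have come at the transition state, 29% on average (under 40% early, over 60% late), the transition state is early; the per cent of the stretch says where it lies on the way, which is another measure. Which of the two new bonds, C2-C3 or O8-C6, has come further there? O8-C6 and C2-C3 are about equally far along at the transition state. How high is that saddle point? The calculation finds a 15.7 kcal/mol barrier at B3LYP-D3(BJ)/def2-SVP in the gas phase, in electronic energy, above the complex of the two partners. Beside it we write a 17.2 kcal/mol barrier at ωB97M-V/def2-TZVP//B3LYP-D3(BJ)/def2-SVP in the gas phase, in electronic energy, above the complex of the two partners.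

Now we walk on along the path, with our eyes on C2 and C3 and on O8 and C6. 48% into the stretch of the path in which the bonds change, the electronic energy at B3LYP-D3(BJ)/def2-SVP in the gas phase stands at 14.4 kcal/mol above the complex of the two partners; C2-C3 is 2.16 Å long (bond order 0.40), O8-C6 is 2.06 Å long (0.39).

Do C2-C3 and O8-C6 change together or one after the other? In the calculation, along the path O8-C6 and C2-C3 change together. At what point is each of them half changed? C2-C3 is half changed at 54% of the stretch of the path in which the bonds change, and O8-C6 is half changed at 54% of that stretch. The path runs in one stage.

We go on watching C2-C3 and O8-C6. 99% into the stretch of the path in which the bonds change, the electronic energy at B3LYP-D3(BJ)/def2-SVP in the gas phase stands at 22.1 kcal/mol below the complex of the two partners; C2-C3 is 1.63 Å long (bond order 0.91), O8-C6 is 1.53 Å long (0.86). From the point at 99% of that stretch the energy has 8.6 kcal/mol yet to fall to the minimum at the product end of the path. The calculation gives a reaction energy of -30.7 kcal/mol at B3LYP-D3(BJ)/def2-SVP in the gas phase, in electronic energy, between the minima at the two ends of the path. With the geometries unchanged, a better level, ωB97M-V/def2-TZVP, gives this step a reaction energy of -41.8 kcal/mol.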